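`[CH2:1]=[N+:9]=[N-:3].CC(C)N1C(=O)[CH:8]=[CH:7]C1=O`

The ring of atoms in which the bonds change holds, at the saddle point, five atoms, C1, N9, N3, C7 and C8, and they come from the two partners of the reaction `[CH2:1]=[N+:9]=[N-:3].CC(C)N1C(=O)[CH:8]=[CH:7]C1=O>>CC(C)N1C(=O)[C@@H:8]2[CH2:1][N:9]=[N:3][C@@H:7]2C1=O`. The step drawn here, read from left to right, is a 1,3-dipolar cycloaddition of a diazo compound to an alkene.

One partner is diazomethane, `[CH2:1]=[N+:9]=[N-:3]`. Its chain of three heavy atoms runs from the methylene carbon C1 through the central nitrogen N9 to the terminal nitrogen N3. As drawn, N9 carries the formal positive charge and N3 the formal negative one. C1 bears two hydrogens, and N3 bears no substituent at all.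

The other partner is `CC(C)N1C(=O)[CH:8]=[CH:7]C1=O`, a maleimide with an isopropyl group on the imide nitrogen. Its alkene is the carbon-carbon double bond between C8 and C7. Each of these two carbons bears one hydrogen and is bonded to one carbonyl carbon of the imide, and the two carbonyl carbons are joined through the imide nitrogen. The groups on C7 and on C8 are therefore alike as drawn. The isopropyl group is attached to neither carbon: a carbonyl carbon and the imide nitrogen separate it from each of them.

Two bonds form between the partners. C1-C8 is a new bond, joining the methylene carbon of diazomethane to one alkene carbon. N3-C7 is a new bond, joining the terminal nitrogen to the other alkene carbon. C1-N9 drops to a single bond, and C8-C7 drops to a single bond. N9-N3 is drawn as a double bond in diazomethane and in the product alike, so the drawn structures record no change at that bond.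

The product is `CC(C)N1C(=O)[C@H:7]2[N:3]=[N:9][CH2:1][C@H:8]2C1=O`, and it carries no formal charges. In it, C1 is a methylene group bonded to C8 and N9, and N3 is bonded to C7. C7 and C8 each still bear their hydrogen and their carbonyl carbon, the isopropyl group stays on the imide nitrogen, and the two rings of the product share the C8-C7 bond. The drawings fix which atoms are joined at the two ends of the step; what happens to these bonds between those ends belongs to the calculation.

Energies are electronic, at B3LYP-D3(BJ)/def2-SVP in the gas phase, counted from the complex of the two partners; how far a bond has come means the share made of its change in Wiberg bond order between the path's two ends. This step's barrier is 11.3 kcal/mol and its reaction energy -28.1 kcal/mol. The saddle point in numbers: C1-C8 2.17 Å (bond order 0.38) and N3-C7 2.40 Å (bond order 0.24). On the mean the two forming bonds have come 31% of their way at the saddle point; the 657 steps of its class computed alike show a median of 34%, eight of ten between 27% and 39%: this step lies inside that span. Up to a reaction energy of -23.3 kcal/mol, their median, these steps make up the more downhill half, with saddle points at a median of 32%; the other half at 37%: in this class the bonds have come less far at the saddle points of the more downhill steps; this step is of the more downhill half. Beside two other classes computed alike, from the most downhill on, each with its median reaction energy and the median of how far the bonds have come at its saddle points: 196 steps of the kind a retro-Diels-Alder loss of dinitrogen from the bicyclic adduct of an azine and an alkene: -35.2 kcal/mol, 39%; this step's own class, 657 steps: -23.3 kcal/mol, 34%; 90 steps of the kind a retro-Diels-Alder loss of an alkyne from a 7-oxanorbornadiene to a furan: +11.2 kcal/mol, 60%. Within 7 points of the median of this step's class: there lie eight of ten or more of its steps, and so much a next step of the class has to allow for; less far the more downhill that next step is. For steps of this kind the more reliable ωB97M-V/def2-TZVP puts the reaction energy about 8 kcal/mol lower than B3LYP-D3(BJ)/def2-SVP does, which would make it about -36 kcal/mol for this step. At ωB97M-V/def2-TZVP the median reaction energy for this step's class would be about -31 kcal/mol in place of -23.3 kcal/mol.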